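How high is the barrier when this open-chain ketene closes to a ring, and how far does that number differ from one calculation to another?

Start with the drawing: `CCC/[C:1]([CH:5]=[CH2:8])=[CH:9]/[CH:2]=[C:6]=O>>CCC[C:1]1=[CH:5][CH2:8][C:6](=O)[CH:2]=[CH:9]1`. Take the atoms one at a time. C1 carries the propyl group and stands in a double bond to C9. C1 also carries a vinyl group, made of C5 and the methylene carbon C8. C9 has one hydrogen and leads on to C2, and C2 is doubly bonded to C6. C6 is in turn doubly bonded to oxygen, and that end of the molecule is the ketene. Read along the backbone, the atoms run C8, C5, C1, C9, C2, C6: a chain of six carbons with the methylene carbon at one end and the ketene carbon at the other.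

Now the other side of the arrow: `CCC[C:1]1=[CH:5][CH2:8][C:6](=O)[CH:2]=[CH:9]1`. Its ring has six members, all of them carbon, and one of them bears the oxygen as a ketone. Compare the two drawings bond by bond. C6-C8 is the one new bond, and no bond breaks outright. C2-C9 rises to a double bond, and C1-C5 rises to a double bond. C6-C2 drops to a single bond, C9-C1 drops to a single bond, and C5-C8 drops to a single bond. Count the hydrogens too: C8 is a methylene carbon in both drawings, and C5, C9 and C2 each carry one hydrogen in both, so no hydrogen moves. The propyl group stays on C1.

No structure was relaxed in a solvent: each number there rests on single points at the gas-phase geometries and is set against the gas phase; energies are electronic, at B3LYP-D3(BJ)/def2-SVP, the barrier counted from the minimum at the reactant end of the path; 0.5 kcal/mol or less counts as about the same. In the calculation, the ring closure has a barrier of 6.0 kcal/mol in the gas phase. With the conductor-like model, acetonitrile lowers the barrier by 0.4 kcal/mol; toluene lowers it by 0.2 kcal/mol: both count as about the same as in the gas phase. With SMD, acetonitrile lowers the barrier by 0.6 kcal/mol; toluene lowers it by 0.4 kcal/mol: the second counts as about the same as in the gas phase. Which of the two continuum models is used, the conductor-like one or SMD, moves the barrier by no more than 0.5 kcal/mol for either solvent. The charges are IAO charges. The labelled atoms are the carbons C1, C2, C5, C6, C8 and C9 of the chain as drawn, and at them C6-C8 forms, C2-C9 and C1-C5 each rise to a double bond, and C6-C2, C9-C1 and C5-C8 each drop to a single bond. Signs aside, the labelled atoms bear about as much charge at the transition state as at the reactant end of the path. Take 100 steps computed alike whose labelled atoms bear about as much charge, signs aside, at the transition state: acetonitrile in the conductor-like model lowers the barrier in 48 of them, leaves it about the same in 35 and raises it in 17; this step is among the 35 with about the same barrier; in SMD acetonitrile lowers this step's barrier.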